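At the reactant end of this path stand two separate molecules, `[CH:6]#[N+:1][CH2-:9]` and `C[C:5]#[C:2]Cc1ccccc1`; the whole step, with the same labels on the reacting atoms, is `[CH:6]#[N+:1][CH2-:9].C[C:5]#[C:2]Cc1ccccc1>>C[C:5]1=[C:2](Cc2ccccc2)[CH2:9][N:1]=[CH:6]1`. As drawn, from left to right, this step is a 1,3-dipolar cycloaddition of a nitrile ylide to an alkyne.

In the first molecule three heavy atoms form a chain, C6, N1 and C9, with a formal positive charge on N1 and a formal negative charge on C9. C6 bears one hydrogen and C9 bears two. In the second molecule C5 carries the methyl group, and C2 carries the methylene group that bears the phenyl ring; C5-C2 is drawn as a triple bond. The drawing asks for two new bonds: C6-C5 forms at one end of the chain and C9-C2 at the other. The product `C[C:5]1=[C:2](Cc2ccccc2)[CH2:9][N:1]=[CH:6]1` holds a five-membered ring of one nitrogen and four carbons. In the drawn product C5-C2 is a double bond, and C6-N1 has likewise dropped from a triple to a double bond. Two things stay open: the place of the transition state on the path, and the order in which the two new bonds change.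

Two conventions come in here. The bond orders are of Wiberg's kind, in the IAO basis and the charges are IAO charges. Barriers are counted from the complex of the two partners; unless something else is named they are given in electronic energy, in the gas phase, at B3LYP-D3(BJ)/def2-SVP.

The atoms to watch are the two pairs that the new bonds join, C6 with C5 and C9 with C2. 1% into the stretch of the path in which the bonds change, the electronic energy at B3LYP-D3(BJ)/def2-SVP in the gas phase stands at 12.4 kcal/mol above the complex of the two partners; C6-C5 is 2.75 Å long (bond order 0.06), C9-C2 is 2.73 Å long (0.05).

Do C6-C5 and C9-C2 change together, or one after the other? Along the path C9-C2 and C6-C5 change together. C9-C2 reaches half of its change at 47% of the stretch of the path in which the bonds change, and C6-C5 reaches half of its change at 51% of that stretch.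

Where does the transition state lie? The transition state comes at 26% of that stretch. Its height in the calculation is a 16.2 kcal/mol barrier in electronic energy above the complex of the two partners at B3LYP-D3(BJ)/def2-SVP in the gas phase. Beside it stands a 17.3 kcal/mol barrier in electronic energy above the complex of the two partners at ωB97M-V/def2-TZVP//B3LYP-D3(BJ)/def2-SVP in the gas phase.

How far have the forming bonds come there in bond order? The two forming bonds have made 20% of their change in bond order at the transition state, on average: by that measure (under 40% early, over 60% late) it is early; where it lies on the way, in per cent of the stretch, is another measure. Which of C9-C2 and C6-C5 has come further at that point? C9-C2 and C6-C5 are about equally far along at the transition state.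

The lengths and bond orders to read at that point belong to C6-C5 and C9-C2. 26% into the stretch of the path in which the bonds change, the electronic energy at B3LYP-D3(BJ)/def2-SVP in the gas phase stands at 16.2 kcal/mol above the complex of the two partners; C6-C5 is 2.46 Å long (bond order 0.21), C9-C2 is 2.45 Å long (0.21). At 26% of that stretch the path is not yet at its end: the energy there lies 99.6 kcal/mol above the minimum at the product end of the path. The calculation gives a -83.4 kcal/mol reaction energy in electronic energy between the minima at the two ends of the path at B3LYP-D3(BJ)/def2-SVP in the gas phase.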